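`Cl[C:4]1=[CH:2][CH:8]=[CH:9]C1.FC(F)(F)[CH:7]=[O:1]>>FC(F)(F)[C@H:7]1[C@:4]2(Cl)C[C@@H:9]([CH:8]=[CH:2]2)[O:1]1`

`Cl[C:4]1=[CH:2][CH:8]=[CH:9]C1.C[CH:7]=[O:1]>>C[C@@H:7]1[C@@:4]2(Cl)C[C@H:9]([CH:8]=[CH:2]2)[O:1]1`

Each of the two reactions drawn here, read from left to right, is a hetero-Diels-Alder reaction of a diene with a heterodienophile.

Common to both reactions is the diene, a cyclopentadiene that carries chlorine on C4. Its ring holds the double bonds C4-C2 and C8-C9, and a methylene carbon links C9 back to C4. The heterodienophile in both is an aldehyde with the carbon-oxygen double bond C7-O1. Two bonds form in each reaction: C4-C7, from the aldehyde carbon to the chlorine-bearing end of the diene, and C9-O1, from the aldehyde oxygen to the other end. No bond breaks. C4-C2 and C8-C9 drop to single bonds, C2-C8 rises to a double bond, and C7-O1 drops to a single bond. The one group that is changed stands on C7. In the trifluoromethyl member the aldehyde is trifluoroacetaldehyde, with a trifluoromethyl group on that carbon; in the methyl member it is acetaldehyde, with a methyl group there. Either group thus sits directly on an atom that acquires a new bond. Each product is a bridged bicycle: a six-membered ring of C4, C2, C8, C9, O1 and C7, spanned by the methylene carbon between C4 and C9. Chlorine remains on the bridgehead C4, and the varied group on C7 stands beside the ring oxygen.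

Every barrier below is computed at B3LYP-D3(BJ)/def2-SVP in the gas phase; no lower barrier is named where the two lie within 1.0 kcal/mol; one set of geometries, from B3LYP-D3(BJ)/def2-SVP, serves both kinds of energy, and the harmonic frequencies come from there too; the two barriers have one kind of zero: the separated molecules; to get the zero-point-corrected energy, the harmonic vibrations' zero-point energy is added to the electronic energy.

The trifluoromethyl member comes to a barrier of 8.0 kcal/mol in electronic energy, the methyl member to one of 16.8 kcal/mol; between the two lies a gap of 8.8 kcal/mol, the trifluoromethyl member being the lower.

In the zero-point-corrected energy the barrier is 10.0 kcal/mol for the trifluoromethyl member and 19.3 kcal/mol for the methyl member; the trifluoromethyl member's is the lower by 9.3 kcal/mol.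

With the change of the kind of energy the trifluoromethyl member's barrier moves by +2.0 kcal/mol and the methyl member's by +2.5 kcal/mol; with its sign, as the methyl member's barrier less the trifluoromethyl member's, the gap reads +8.8 kcal/mol and then +9.3 kcal/mol: a move of 0.5 kcal/mol.

With 509 pairs of 516 reactions of this class counted, 2.1 kcal/mol is the median size of a barrier's move and 0.2 kcal/mol that of a gap's; eight of ten gaps move by 0.4 kcal/mol or less; the order that is called in electronic energy, in 357 pairs, stands in the zero-point-corrected energy in 344, is turned round in none and is too close to call in 13; the count holds this pair too.

Where a further pair of the class comes in, what the gap is in electronic energy serves as the estimate in the zero-point-corrected energy, and 0.4 kcal/mol is what eight of ten keep within; a barrier by itself moves by 2.1 kcal/mol in the median, at least twice as far as a gap (0.2 kcal/mol); the 0.4 kcal/mol comes from the spread of the gaps' moves and holds nothing of the error of the harmonic treatment.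

With 0.5 kcal/mol, the move of this pair's gap lies beyond the 0.4 kcal/mol that eight of ten keep; the order of the two holds, with the trifluoromethyl member the lower in electronic energy as in the zero-point-corrected energy.

How often such an estimate holds was counted on some computed cases of the class; for further cases it may hold less often.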